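On seeing `COC[C:1](COC(C)=O)=[O+:3][BH3-:9]>>COC[C@@H:1](COC(C)=O)[O:3][BH2:9]`, the forecaster reasoned that the borane on O3 should already activate C1. The step drawn here, read from left to right, is a hydride shift from boron to carbon in the Lewis adduct of a borane and a carbonyl compound.

What do the drawn structures fix? On the left, O3 is joined to C1 by a double bond and to B9 by a single bond, and B9 carries H9. O3 bears a formal plus charge and B9 a formal minus charge. C1 bears a methoxymethyl group and an acetoxymethyl group. On the right, the former H9 stands on C1, which is now a stereocentre, and neither O3 nor B9 bears a formal charge. H9-C1 forms, B9-H9 breaks, and C1-O3 drops to a single bond.

How high should the climb be? The forecaster argued that the oxygen in each of the two groups should make C1 a rather electrophilic carbon, ready to accept hydride. It pictured a charge-separated complex turning into a neutral product. The forecaster reasoned that a strong new carbon-hydrogen bond and a strong boron-oxygen single bond should make the step strongly downhill. It concluded that a strongly exothermic step with an activated electrophile should have a low barrier.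

What should the transition state look like? The forecaster expected it to be early, resembling the reactant more than the product. B9-H9 should be only modestly lengthened, and H9-C1 should still be quite long.

What does the calculation say about the energies? For all that comes next, the level is ωB97M-V/def2-TZVP//B3LYP-D3(BJ)/def2-SVP in the gas phase, the energies are given in electronic energy and a barrier is counted from the reactant at its lowest located minimum, unless something else is named. Between the two ends of the step lies a reaction energy of -35.2 kcal/mol between the reactant and the product, each at its lowest located minimum, in electronic energy at ωB97M-V/def2-TZVP//B3LYP-D3(BJ)/def2-SVP in the gas phase. And the climb on the way there? On the geometries optimised at B3LYP-D3(BJ)/def2-SVP, the saddle point's and those of the minima on both sides, the barrier in electronic energy above the reactant at its lowest located minimum in the gas phase comes to 15.8 kcal/mol at B3LYP-D3(BJ)/def2-SVP, 15.3 kcal/mol at B3LYP-D3(BJ)/6-31G(d), 14.7 kcal/mol at M06-2X/6-31G(d), 13.7 kcal/mol at M06-2X/def2-TZVP and 14.0 kcal/mol at ωB97M-V/def2-TZVP. The blind forecast of 9.0 kcal/mol for the barrier in electronic energy above the reactant at its lowest located minimum at ωB97M-V/def2-TZVP//B3LYP-D3(BJ)/def2-SVP in the gas phase proved 5.0 kcal/mol too low.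

Next come the distances around H9, beginning on the boron side. The computed path has B9-H9 measuring 1.23 Å at the reactant end of the path and B9-H9 measuring 1.24 Å at the transition state. The forecast of 1.32 Å for B9-H9 proved 0.08 Å too long, which counts as a hit.

Then the carbon side. The product end of the path has H9-C1 measuring 1.10 Å at the product end of the path, and the optimised saddle point shows H9-C1 measuring 2.11 Å at the transition state. The forecast of 1.50 Å for H9-C1 proved 0.61 Å too short.

Where on the path does the saddle point lie? Here by bond order is meant the Wiberg bond order in the IAO basis, by charge the IAO charge, at B3LYP-D3(BJ)/def2-SVP. The bonds around H9 stand at an H9-C1 bond order of 0.05 at the transition state and a B9-H9 bond order of 0.89. The two bonds at O3 stand at a C1-O3 bond order of 1.49 and a B9-O3 bond order of 0.51. The boron atom carries -0.27 e on B9 at the reactant end of the path and -0.19 e on B9 at the transition state. As for the progress of each bond, H9-C1 has made 3% of its change in bond order, and B9-H9 has made 7% of its change in bond order. On average the two forming and breaking bonds stand at 5% of their change in bond order. At the transition state, B9-H9 and H9-C1 are about equally far along. Along the path the bonds change in one stage. The blind forecast that the transition state would be early holds: this is an early transition state.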